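`COC(=O)C[N+:7](=[CH2:3])[O-:5].C[C:1]1=[CH:4]C1`

Two bonds have to be made, C3-C4 and O5-C1, in the reaction `COC(=O)C[N+:7](=[CH2:3])[O-:5].C[C:1]1=[CH:4]C1>>COC(=O)C[N:7]1[CH2:3][C@H:4]2C[C@@:1]2(C)[O:5]1`. The step drawn here, read from left to right, is a 1,3-dipolar cycloaddition of a nitrone to an alkene. The ring that holds the reacting double bond sits under the dipole's middle atom, and the group on that ring's reacting carbon points away from that atom. The nitrone carries a formal positive charge on N7 and a formal negative charge on O5. N7 is doubly bonded to C3, a methylene carbon, and singly bonded to O5, and its third substituent is a methylene group that links it to a methyl ester. The alkene partner is a cyclopropene: a three-membered carbon ring in which C1 and C4 are doubly bonded and the third ring atom is a methylene carbon. C1 bears a methyl group and C4 bears one hydrogen. The right-hand side is one molecule with no formal charge and two fused rings. Its five-membered ring consists of N7, C3, C4, C1 and O5, and its three-membered ring shares the C4-C1 bond with that ring. No bond is gone outright: C3-N7 drops to a single bond, and C4-C1 drops to a single bond. In the product, C1 bears the methyl group and O5, C4 bears its hydrogen and C3, and both carbons are drawn with a defined configuration. A reaction energy is the difference between the separate, relaxed molecules of the two sides; electronic energies in the gas phase are used throughout; both levels are run on one set of geometries, from B3LYP-D3(BJ)/def2-SVP. This step's reaction energy reads -57.7 kcal/mol at B3LYP-D3(BJ)/def2-SVP and -50.5 kcal/mol at B3LYP-D3(BJ)/def2-TZVP, a shift of +7.2 kcal/mol. Within the class, over 482 counted steps, the median shift is +7.3 kcal/mol and eight of ten fall between +6.2 kcal/mol and +8.4 kcal/mol; this step is not among those counted; it lies inside that span. On a further step of the class, the reaction energy at B3LYP-D3(BJ)/def2-TZVP is estimated as the one at B3LYP-D3(BJ)/def2-SVP plus 7.3 kcal/mol, give or take 1.1 kcal/mol, as far as that span reaches from the median; it is the shift's spread that the margin measures: how near either level comes to the true value is another matter. This step by the rule: -57.7 kcal/mol plus 7.3 kcal/mol comes to -50.4 kcal/mol; the calculation at B3LYP-D3(BJ)/def2-TZVP has -50.5 kcal/mol, 0.1 kcal/mol away, inside the margin. B3LYP-D3(BJ)/def2-TZVP puts this step's reaction energy too high: on the same geometries ωB97M-V/def2-TZVP gives -61.2 kcal/mol.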